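`C[N:7]=[N+:6]=[N-:9].COB(OC)[C:5]#[CH:8]`

Two new bonds, N7-C5 and N9-C8, are what you have to make in `C[N:7]=[N+:6]=[N-:9].COB(OC)[C:5]#[CH:8]>>COB(OC)[c:5]1[n:7](C)[n:6][n:9][cH:8]1`. Does anything have to break outright? No: C5 and C8 stay joined, and so do N6 and N9. But look at how those two pairs are drawn. C5-C8 is a triple bond in the alkyne, N6-N9 is a double bond in the azide, and in the product both are bonds of a ring.

So what do you start with? Take the azide, `C[N:7]=[N+:6]=[N-:9]`: three nitrogens in a row. N7 carries the methyl group, N6 in the middle bears the formal plus charge, and N9 at the end bears the formal minus charge. Now take the alkyne, `[CH:8]#[C:5]B(OC)OC`. C5 carries the boron atom, and C8 carries the one hydrogen. The boron atom has three bonds, one to C5 and two to oxygen, and it keeps all three in the product. The two methoxy groups take no part, as no bond at them changes.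

Which end of the azide meets which end of the alkyne? Read it off the product, `COB(OC)[c:5]1[cH:8][n:9][n:6][n:7]1C`: N7 is bonded to C5, and N9 is bonded to C8. So the methyl group on N7 and the boron group on C5 stand on neighbouring ring atoms, and the hydrogen stays on C8. How big is the ring? Five atoms: C5, N7, N6, N9 and C8. All five come from the two partners, and no atom leaves. And the formal charges? The plus on N6 and the minus on N9 are gone from the drawn product, a neutral triazole.

All of this happens in one step, with one saddle point between the complex of the two partners and the ring. How high is that saddle point?

Energies are electronic, at B3LYP-D3(BJ)/def2-SVP; the barrier is counted from the complex of the two partners; each number in a solvent rests on single points at the gas-phase geometries and is set against the gas phase; 0.5 kcal/mol or less counts as about the same. For this step the calculation finds a barrier of 18.3 kcal/mol in the gas phase. The conductor-like model raises the barrier by 0.8 kcal/mol in acetonitrile and raises it by 0.5 kcal/mol in toluene: the second counts as about the same as in the gas phase. SMD raises the barrier by 0.3 kcal/mol in acetonitrile and lowers it by 0.3 kcal/mol in toluene: both count as about the same as in the gas phase. Between the conductor-like model and SMD the barrier differs most for toluene: by 0.8 kcal/mol, SMD's being the lower. The charges are IAO charges. The labelled atoms are C5 and C8 of the alkyne and N7, N6 and N9 of the azide, and the bonds that change at them are N7-C5 and N9-C8, which form, and N6-N9 and C5-C8, whose bond order goes down. Signs aside, the labelled atoms bear 0.29 e less charge at the transition state than at the reactant end of the path. Take 100 steps computed alike whose labelled atoms bear over 0.10 e less charge, signs aside, at the transition state: acetonitrile in the conductor-like model lowers the barrier in 31 of them, leaves it about the same in 36 and raises it in 33; this step is among the 33 with the higher barrier; in SMD acetonitrile leaves this step's barrier about the same.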